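Which bonds change when this cobalt hydride, holding a terminal alkene side-on, turns into a cobalt alkyl? Here is the step: `[CoH:5]<-1(<-[CH2:1]=[CH:6]1Cc1cc(c(OC(/C=C/c2ccccc2)=O)cc1)OC)(<-[C-:2]#[O+])(<-[C-]#[O+])<-[P:4](C)(C)C>>[Co:5](<-[C-:2]#[O+])([C@@H:6]([CH3:1])Cc1cc(OC)c(cc1)OC(=O)/C=C/c1ccccc1)(<-[P:4](C)(C)C)<-[C-]#[O+]`. C1-H5 forms while Co5-H5 and Co5-C1 turn into an agostic contact. The step is an insertion of an alkene into a cobalt-hydrogen bond that gives the branched alkyl. Look next at the metal: at the start Co5 carries trimethylphosphine and two carbon monoxide ligands. C6 bears a benzyl group whose ring carries a methoxy group and a cinnamate ester. The drawing ends with C6 on Co5 as a secondary alkyl carbon and C1 as a methyl group. The source of the coordinates and energies is OrbMol v2 (a neural network potential); OrbMol v2 aims to copy ωB97M-V/def2-TZVPD, and a small network taught at that level on like steps corrected both geometries and energies. At the start the alkene lies across the line from Co5 to H5, and at the saddle point it is still partly turned. On Co5, P4 starts beside H5, and at the end it still stands beside H5. At the end H5 and C1 are held by Co5 in an agostic contact, which the drawing omits. This is one step of the cycle, from a complex taken as formed. The complex was computed as a singlet throughout. Forms with the ligands rearranged were not computed, and no other reactive group of the molecule was tested.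

The forecaster had the drawing, the kind of step, the method and a note on the starting form, but no number. The forecaster pictured a saturated, crowded cobalt hydride in which the electron-rich phosphine helped hold the alkene a little more firmly than the carbonyl ligands alone. It reasoned that the alkene had to turn into line with the cobalt-hydrogen bond, giving up some back-donation on the way up. It judged the transfer itself easy, with the hydrogen moving through a compact arrangement of atoms, and it allowed a small extra cost for the substituted carbon staying on the metal. It expected an unsaturated alkyl with a vacant site, eased by an agostic contact or by the arene. The forecaster weighed the new carbon-hydrogen bond against the lost alkene and hydride and the crowded secondary alkyl, and it called the change roughly thermoneutral, slightly uphill. It placed the saddle point late in motion, with H5 still near cobalt and C1-H5 formed only afterwards.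

Now for the calculation. Counting starts at the first minimum, in gas-phase electronic energy. It finds a climb of 16.0 kcal/mol to the saddle point. One starting conformer underlies the barrier. On the barrier the forecaster gave 10.5 kcal/mol, which is 5.5 kcal/mol too low. The second minimum sits 5.1 kcal/mol above the first, which leaves a return barrier of 10.9 kcal/mol. On the end minus the start the forecaster offered 2.0 kcal/mol, which is 3.1 kcal/mol too low. The electronic energies contain no zero-point energy, while a hydrogen moves in this step.

Follow the hydrogen itself. C1-H5 runs from 1.59 Å in the transition structure to 1.16 Å in the second minimum. The guess of 1.63 Å for C1-H5 in the transition state turned out 0.04 Å too long. Co5-H5 passes from 1.47 Å through 1.48 Å in the transition structure to 1.77 Å. The guess for Co5-H5 in the transition structure, 1.52 Å, came out 0.04 Å too long. The frame around it comes next. Co5-C1 goes from 2.03 Å in the first minimum to 2.05 Å at the saddle and to 2.21 Å in the second minimum. At the transition state C6-C1 comes to 1.43 Å; it is 1.40 Å in the first minimum and 1.50 Å in the second minimum. Co5-C6 is 2.02 Å in the transition state and 1.96 Å in the second minimum. The angle C6-Co5-H5 is 80° in the transition structure, and at the saddle point the angle Co5-H5-C1 comes to 84°. For the carbonyl carbon C2, in the first minimum Co5-C2 is 1.80 Å, at the transition state 1.79 Å, in the second minimum 1.77 Å. The calculation did not choose which carbon ends on cobalt; the drawing set it.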